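Student: What does "the barrier" of this step mean, when one saddle point can be quoted as several numbers?

Tutor: Let us begin with the structures, because every number belongs to them: `O=[C:4]=[C:1](Cl)Cl.COC(=O)C[C:6]#[C:9]C(F)(F)F>>COC(=O)C[C:6]1=[C:9](C(F)(F)F)[C:1](Cl)(Cl)[C:4]1=O`. In the first molecule, C1 carries two chlorine atoms and C4 carries the oxygen. In the second, C6 carries a methylene group that leads on to the ester group, and C9 carries the trifluoromethyl group. As drawn, from left to right, this step is a [2+2] cycloaddition of a ketene with an alkyne to a cyclobutenone. Two bonds form, C1-C9 and C4-C6. C1-C4 drops to a single bond, and C6-C9, drawn triple on the left, is drawn double on the right. The drawn product holds a four-membered ring.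

Now your question divides into smaller ones. From which starting point is the climb to the saddle point counted? What happens to the number when the structures stay and the method changes? And what does a surrounding medium do to it?

We need a convention before any energy. Unless something else is named, barriers are counted from the separated molecules and given in electronic energy, in the gas phase, at ωB97M-V/def2-TZVP//B3LYP-D3(BJ)/def2-SVP. In the calculation, the step has a barrier of 22.9 kcal/mol in electronic energy above the separated molecules at ωB97M-V/def2-TZVP//B3LYP-D3(BJ)/def2-SVP in the gas phase.

Take the starting point next. The two partners also form a complex, the minimum at the reactant end of the path, and that minimum is a starting point of its own. Counted from there, the saddle point carries a barrier of 28.8 kcal/mol in electronic energy above the complex of the two partners at ωB97M-V/def2-TZVP//B3LYP-D3(BJ)/def2-SVP in the gas phase.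

The structures themselves all come from one method, so let us look at the two starting points there as well. That method gives a barrier of 13.4 kcal/mol in electronic energy above the separated molecules at B3LYP-D3(BJ)/def2-SVP in the gas phase. Counted from the complex of the two partners the barrier in electronic energy at B3LYP-D3(BJ)/def2-SVP in the gas phase is 9.3 kcal/mol higher than counted from the separated molecules. One caution: in a basis of this size each partner borrows the other's basis functions once the two are close, which lowers the complex and the transition state by a few kcal/mol against the separated molecules (basis-set superposition).

Now hold the structures still and vary the method and the basis set. Keeping the structures of the saddle point and of the minima on both sides as B3LYP-D3(BJ)/def2-SVP gave them, the barrier in electronic energy above the separated molecules in the gas phase is 13.4 kcal/mol at B3LYP-D3(BJ)/def2-SVP, 18.6 kcal/mol at B3LYP-D3(BJ)/def2-TZVP, 21.8 kcal/mol at ωB97X-D/6-311+G(d,p), 19.8 kcal/mol at ωB97X-D/def2-SVP and 22.9 kcal/mol at ωB97M-V/def2-TZVP. Each of these can be set against the method that supplied the structures. With the functional kept, from B3LYP-D3(BJ)/def2-SVP to B3LYP-D3(BJ)/def2-TZVP//B3LYP-D3(BJ)/def2-SVP the barrier, counted from the separated molecules, rises by 5.2 kcal/mol; both barriers are in electronic energy in the gas phase. With the basis set kept, from B3LYP-D3(BJ)/def2-SVP to ωB97X-D/def2-SVP//B3LYP-D3(BJ)/def2-SVP the barrier, counted from the separated molecules, rises by 6.4 kcal/mol; both barriers are in electronic energy in the gas phase. With both changed, from B3LYP-D3(BJ)/def2-SVP to ωB97X-D/6-311+G(d,p)//B3LYP-D3(BJ)/def2-SVP the barrier, counted from the separated molecules, rises by 8.4 kcal/mol; both barriers are in electronic energy in the gas phase.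

Last comes the surrounding medium, with four continuum settings for two solvents. In the first, going from the gas phase to a conductor-like polarizable continuum model of acetonitrile at B3LYP-D3(BJ)/def2-SVP, in electronic energy, moves the barrier, counted from the separated molecules, by 0.3 kcal/mol: the two values count as about the same. In the second, going from the gas phase to the SMD (solvation model based on density) continuum model of acetonitrile at B3LYP-D3(BJ)/def2-SVP, in electronic energy, moves the barrier, counted from the separated molecules, by 0.9 kcal/mol: the two values count as about the same. In the third, going from the gas phase to a conductor-like polarizable continuum model of toluene at B3LYP-D3(BJ)/def2-SVP, in electronic energy, moves the barrier, counted from the separated molecules, by 0.1 kcal/mol: the two values count as about the same. In the fourth, going from the gas phase to the SMD (solvation model based on density) continuum model of toluene at B3LYP-D3(BJ)/def2-SVP, in electronic energy, moves the barrier, counted from the separated molecules, by 0.0 kcal/mol: the two values count as about the same.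

That leaves the place where the step leads. The step has a reaction energy that comes to -50.2 kcal/mol in electronic energy between the minima at the two ends of the path at B3LYP-D3(BJ)/def2-SVP in the gas phase. It also has a reaction energy that comes to -51.2 kcal/mol in electronic energy between the minima at the two ends of the path at ωB97M-V/def2-TZVP//B3LYP-D3(BJ)/def2-SVP in the gas phase.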